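The bonds to be made and broken can be read from the drawn step `C[Si:7]Cl.C[SiH:9](C)c1cc(F)cc(F)c1>>C[Si@@H:7](Cl)[Si:9](C)(C)c1cc(F)cc(F)c1`: Si7-Si9 and Si7-H9 form, and Si9-H9 breaks. As drawn, from left to right, this step is an insertion of a silylene into the Si-H bond of a hydrosilane. The silylene in this step bears a chlorine atom on its silicon. Of the two molecules, partner A is `C[Si:7]Cl`, which bears Si7, and partner B is `C[SiH:9](C)c1cc(F)cc(F)c1`, which bears H9 and Si9. Si7 bears one methyl group beside its chlorine. Si9 bears two methyl groups, a phenyl ring with two fluorine atoms, and H9. H9 passes from Si9 to Si7, and in the product Si7 holds four groups: methyl, chlorine, the former H9 and Si9. Several questions remain open. Where does H9 stand between Si7 and Si9 at the saddle point? How far has each bond come there? Which partner gives electrons, and what does it cost to bend each partner into shape?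

By bond order is meant the Wiberg bond order in the IAO basis, by charge the IAO charge, at B3LYP-D3(BJ)/def2-SVP. The path opens with an Si9-H9 distance of 1.54 Å at the reactant end of the path. The optimised transition state has an Si7-Si9 distance of 2.44 Å at the transition state, and Si9-H9 at the transition state, 1.75 Å, is longer than Si7-H9, 1.67 Å. Each bond has its own measure of progress: Si7-Si9 has covered 58% of the way to its product bond order at the transition state, Si7-H9 has covered 52% of the way to its product bond order, and Si9-H9 has covered 50% of the way to its product bond order. At the transition state, Si7-H9 and Si9-H9 are about equally far along. For the structure as a whole, the three forming and breaking bonds have made 53% of their change in bond order on average at the transition state, and this is a central transition state. Along the path the bonds change in one stage. The motion across the saddle point comes with a single imaginary frequency of 281i cm-1, and Si9-H9 makes up 72% of the stretching of the three forming and breaking bonds in the imaginary mode. The flow of electrons runs from one partner to the other: partner B has given up 0.14 e of charge at the transition state, and partner A has taken up 0.14 e of charge at the transition state. The frontier orbitals offer two pairings, and the gap from the HOMO of partner B to the LUMO of partner A at B3LYP-D3(BJ)/def2-SVP, 4.3 eV, is smaller than the gap from the HOMO of partner A to the LUMO of partner B at B3LYP-D3(BJ)/def2-SVP, 5.5 eV.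

The setting, unless another is named: electronic energy, ωB97X-D/def2-TZVP//B3LYP-D3(BJ)/def2-SVP, the gas phase, with a barrier measured from the separated molecules. The cost of bending each partner into this geometry comes next: the electronic distortion energy of partner A at B3LYP-D3(BJ)/def2-SVP in the gas phase, 1.7 kcal/mol, is smaller than that of partner B, 22.8 kcal/mol. Set against that cost is an electronic interaction energy of -23.4 kcal/mol between the two distorted partners at the transition state at B3LYP-D3(BJ)/def2-SVP in the gas phase. How high is the barrier? The calculation gives a 1.8 kcal/mol barrier in electronic energy above the separated molecules at ωB97X-D/def2-TZVP//B3LYP-D3(BJ)/def2-SVP in the gas phase. The same saddle point carries an 8.1 kcal/mol barrier in electronic energy above the complex of the two partners at ωB97X-D/def2-TZVP//B3LYP-D3(BJ)/def2-SVP in the gas phase. Where does the step end? On the way to the product the distances reach an Si7-Si9 distance of 2.35 Å at the product end of the path and an Si7-H9 distance of 1.49 Å. The step closes with a reaction energy of -47.2 kcal/mol in electronic energy between the separate, relaxed molecules of the two sides at ωB97X-D/def2-TZVP//B3LYP-D3(BJ)/def2-SVP in the gas phase.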